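The bonds to be made and broken can be read from the reaction `C[Si](C)(C)C[C:3](=O)[O:8]/[CH:4]=[CH:6]\[CH:5]=[N:1]\C>>C[Si](C)(C)C[C:3](=O)[N:1](C)/[CH:5]=[CH:6]\[CH:4]=[O:8]`: N1-C3 forms and O8-C3 breaks. As drawn, from left to right, this step is a 1,5-shift of an acyl group from oxygen to nitrogen. The reactant is an enol ester of trimethylsilylacetic acid: C3 is a carbonyl carbon bonded to its own oxygen, to O8 and to a methylene group that carries the trimethylsilyl group. On its other side, O8 is bonded to C4, the start of an open chain. In this chain C4 and C6 are joined by a double bond, C6 and C5 by a single bond, and C5 and N1 by a double bond. The nitrogen end of the reactant is an imine, with a methyl group on N1 and one hydrogen on each of C4, C6 and C5. The product is an amide: N1 has three carbon partners, namely C3, C5 and its methyl group. At the other end of the chain, O8 is bonded to C4 alone, as the oxygen of an aldehyde. Within the chain, C4-O8 rises to a double bond, C6-C4 drops to a single bond, C5-C6 rises to a double bond and N1-C5 drops to a single bond. By reaction energy is meant the difference between the reactant and the product, each at its lowest located minimum; one set of geometries, optimised at B3LYP-D3(BJ)/def2-SVP, serves both levels; the energies are electronic, in the gas phase. At B3LYP-D3(BJ)/def2-SVP this step's reaction energy is -6.1 kcal/mol; at B3LYP-D3(BJ)/def2-TZVP it is -4.8 kcal/mol; that is a shift of +1.3 kcal/mol. For this class (156 counted steps), the median shift is +1.5 kcal/mol, with eight of ten between +0.6 kcal/mol and +2.4 kcal/mol; this step is among those counted and lies inside that span. With a further step of this class in hand, add 1.5 kcal/mol to the value at B3LYP-D3(BJ)/def2-SVP, and the result estimates that step's reaction energy at B3LYP-D3(BJ)/def2-TZVP, allowing 0.9 kcal/mol (how far that span reaches from its median); the margin tells how well the one level can stand in for the other in this class, not how accurate either is. Applied to this step, the rule turns -6.1 kcal/mol into -4.6 kcal/mol (plus 1.5 kcal/mol); at B3LYP-D3(BJ)/def2-TZVP the calculation gives -4.8 kcal/mol, a gap of 0.2 kcal/mol, inside the margin.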